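How do I read this reaction from its structures, and what should I make of its barrier?

Start with the drawing, and with what sits on the atoms that take part: `c1ccc(C/[N:7]=[CH:6]/[CH:5]=[CH:4]\[O:1][SiH3:2])cc1>>c1ccc(C[N:7]([SiH3:2])/[CH:6]=[CH:5]\[CH:4]=[O:1])cc1`. On the left, O1 carries the silyl group, whose silicon Si2 bears three hydrogens, and O1 is also joined to C4. At the other end of the chain stands N7, which carries a benzyl group and is doubly bonded to C6. As drawn, from left to right, this step is a 1,5-shift of a silyl group from oxygen to nitrogen.

Now walk along the reactant. The chain that links the two ends runs O1, C4, C5, C6, N7, five atoms in all. Each of the carbons C4, C5 and C6 bears one hydrogen beside its neighbours in the chain. C4 and C5 share a double bond, drawn with O1 and C6 on the same side of it, and C6 and N7 share the other double bond of the chain. No atom carries a formal charge on either side of the arrow. The phenyl ring of the benzyl group holds no reacting atom, and it is linked to N7 through a methylene carbon.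

Next, the bonds that change. The N7-Si2 bond forms and the O1-Si2 bond breaks. Along the chain, C6-C5 rises to a double bond and C4-O1 rises to a double bond, while N7-C6 drops to a single bond and C5-C4 drops to a single bond. One bond to silicon forms, one breaks, and four bonds of the chain change their order.

What is new in the product is a silyl group on nitrogen and a carbonyl group: N7 now bears Si2, the benzyl group and C6, each by a single bond, and C4 bears its hydrogen and a double bond to O1, which carries nothing else.

Both barriers count from the reactant at its lowest located minimum, at B3LYP-D3(BJ)/def2-SVP, with geometries and harmonic frequencies of that level, as an ideal gas at 298.15 K and 1 atm; in this class one molecule passes through the saddle point. The Gibbs free energy of activation is the electronic barrier plus the changes in zero-point energy and thermal enthalpy, plus the entropy term, which is minus the temperature times the change in entropy. In electronic energy 2.1 kcal/mol, in free energy 3.3 kcal/mol: this reaction's correction comes to +1.2 kcal/mol. By itself the entropy term is +1.6 kcal/mol: on one molecule's way to the saddle point, translation and nearly all rotation stay as they were. Four in five of 46 counted reactions of the class show a correction from +1.7 kcal/mol to +3.6 kcal/mol, median +2.3 kcal/mol; here it lies under that range. For a further reaction of the class: its electronic barrier plus 2.3 kcal/mol, margin 1.3 kcal/mol: enough in at least four of five counted reactions. For this reaction the sum is 4.4 kcal/mol, the computed barrier 3.3 kcal/mol: a gap of 1.1 kcal/mol, inside the margin; the margin is the longer of that range's two sides from the median, so a reaction beyond the end nearer the median can still lie inside it.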